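Student: What does it take to pull this ring apart, and where along the way does the top of the climb lie?

Tutor: Good question, and the drawing is the place to begin. Here is the step, with labels on the reacting atoms: `COC(=O)CC(C)(C)[C:6]1([Cl:2])[N:3]=[N:1]1>>COC(=O)CC(C)(C)[C:6][Cl:2].[N:3]#[N:1]`. On the left stands a three-membered ring. Its atoms are C6, N3 and N1, and a double bond joins N3 to N1. C6 is the one carbon of that ring, and it carries two groups outside the ring. One is Cl2. The other is a chain that starts at a carbon with two methyl groups, runs on through a methylene group and ends in the methyl ester group. That carbon next to C6 bears no hydrogen. Neither nitrogen carries any group outside the ring. On the right, C6 still holds Cl2 and the chain, and N3 and N1 stand apart as a molecule of their own with a triple bond between them.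

The step drawn here, read from left to right, is a loss of dinitrogen from a diazirine to a carbene.

Two bonds break in it, C6-N3 and C6-N1, and N3-N1 rises to a triple bond. The drawing tells us which bonds go; for energies and for distances along the way we turn to the calculation. Two conventions come with it. Energies are given in electronic energy at B3LYP-D3(BJ)/def2-SVP in the gas phase and a barrier is counted from the minimum at the reactant end of the path, unless something else is named. By bond order is meant the Wiberg bond order in the IAO basis.

Now take C6-N3 and C6-N1 and follow them along the path. 2% of the way along the stretch of the path in which the bonds change, the electronic energy at B3LYP-D3(BJ)/def2-SVP in the gas phase lies 14.1 kcal/mol above the minimum at the reactant end of the path; C6-N3 measures 1.51 Å (bond order 0.94), C6-N1 measures 1.63 Å (0.88).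

Next comes the top of the climb. Where does the transition state lie? The transition state comes at 34% of the stretch of the path in which the bonds change. How high does it stand? The calculation gives a barrier that comes to 35.0 kcal/mol in electronic energy above the minimum at the reactant end of the path at B3LYP-D3(BJ)/def2-SVP in the gas phase. Beside it goes a barrier that comes to 35.3 kcal/mol in electronic energy above the minimum at the reactant end of the path at ωB97M-V/def2-TZVP//B3LYP-D3(BJ)/def2-SVP in the gas phase. How far have the two breaking bonds come at that saddle point? Early or late is judged here by the bond orders: on average the two breaking bonds have come 41% of their way at the transition state (early under 40%, late over 60%), which makes it central; the place on the way, in per cent of the stretch, is a second measure. The path runs in one stage.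

Return now to C6-N3 and C6-N1, and read the distances from C6 to N3 and N1 once more. 76% of the way along the stretch of the path in which the bonds change, the electronic energy at B3LYP-D3(BJ)/def2-SVP in the gas phase lies 22.9 kcal/mol above the minimum at the reactant end of the path; C6-N3 measures 2.27 Å (bond order 0.14), C6-N1 measures 2.55 Å (0.10). At 76% of that stretch the path is not yet at its end: the energy there lies 10.4 kcal/mol above the minimum at the product end of the path. The step has a reaction energy of 12.5 kcal/mol in electronic energy between the minima at the two ends of the path at B3LYP-D3(BJ)/def2-SVP in the gas phase.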